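A: Start with what the forecaster could see. It had the two drawn structures, `C[CH:1]1C[N:8]=[CH:7][O:4]1` and `CC1CN1C=O`, the list of bonds that change, and the method and medium. It had no energy, no geometry and no bond order from any calculation.

B: And what do the drawings say on their own?

A: The reactant is a five-membered ring that holds O4, C7 and N8 in a row, and C1 bears a methyl group. In the product C1 sits in a three-membered ring with N8, and N8 carries a formyl group. C1-N8 forms, C1-O4 breaks. C7 stays bonded to both O4 and N8 throughout.

B: So C1 passes from oxygen to nitrogen while those three atoms stay linked. What did the forecaster make of that?

A: The forecaster reasoned that the linked atoms would rule out a displacement from the rear. It pictured C1 sliding from O4 to N8 within a small loop. The forecaster judged the product to lie above the reactant in energy, since a small ring would replace a relaxed one. From that it expected a transition state lying late on the path. The forecaster thought that a strong carbon-oxygen bond had to break inside a constrained loop, so it expected a high barrier. For the geometry it guessed that both changing bonds would be stretched beyond ordinary single bonds, with C1-O4 the longer of the two.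

B: Then the geometry. What does the saddle point look like?

A: The reacting atoms C1, O4, C7 and N8 form a ring of four atoms there, and the optimised structure has a single imaginary frequency of 418i cm-1. Take the bond to nitrogen, where the calculation finds a C1-N8 distance of 2.15 Å at the transition state. The forecast of 1.90 Å for C1-N8 is 0.25 Å shorter than the calculated value.

B: For reference, where does that distance end up?

A: The aziridine shows a C1-N8 distance of 1.44 Å at the product end of the path.

B: And the bond to oxygen?

A: It starts from a C1-O4 distance of 1.46 Å at the reactant end of the path. At the saddle point the structure has a C1-O4 distance of 2.46 Å at the transition state. On this second length, the forecast of 2.05 Å for C1-O4 is 0.41 Å shorter than the calculated value.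

B: Lengths are one gauge. How far have the bonds come electronically?

A: A convention is needed here: by bond order is meant the Wiberg bond order in the IAO basis, by charge the IAO charge, at B3LYP-D3(BJ)/def2-SVP. With it, C1-O4 has covered 82% of the way to its product bond order at the transition state, and C1-N8 has covered 43% of the way to its product bond order.

B: What of the average?

A: Here the two forming and breaking bonds have made 62% of their change in bond order on average. As for the position on the path, the blind forecast that the transition state would be late holds: the transition state is late.

B: Do the two bonds inside the linked unit respond?

A: The computed structure carries a bond order of 1.57 for C7-O4 at the transition state and a bond order of 1.41 for C7-N8.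

B: Does oxygen take up charge as it departs?

A: The analysis shows O4 with a charge of -0.35 e at the reactant end of the path and O4 with a charge of -0.51 e at the transition state.

B: Which bond carries the motion over the top?

A: In the mode, C1-N8 makes up 65% of the stretching of the two forming and breaking bonds in the imaginary mode.

B: Now the energies. What is the convention?

A: For all of them, barriers are counted from the minimum at the reactant end of the path; unless something else is named they are given in electronic energy, in the gas phase, at ωB97M-V/def2-TZVP//B3LYP-D3(BJ)/def2-SVP. The two ends are separated by a reaction energy in electronic energy between the minima at the two ends of the path at ωB97M-V/def2-TZVP//B3LYP-D3(BJ)/def2-SVP in the gas phase that comes to 16.3 kcal/mol.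

B: And the climb itself, does it depend on the functional?

A: The geometry method itself yields a barrier in electronic energy above the minimum at the reactant end of the path at B3LYP-D3(BJ)/def2-SVP in the gas phase that comes to 53.6 kcal/mol. A second functional returns a barrier in electronic energy above the minimum at the reactant end of the path at M06-2X/def2-TZVP//B3LYP-D3(BJ)/def2-SVP in the gas phase that comes to 60.4 kcal/mol. The reference value is a barrier in electronic energy above the minimum at the reactant end of the path at ωB97M-V/def2-TZVP//B3LYP-D3(BJ)/def2-SVP in the gas phase that comes to 58.6 kcal/mol.

B: Against the blind number?

A: The blind forecast of 50.0 kcal/mol for the barrier in electronic energy above the minimum at the reactant end of the path at ωB97M-V/def2-TZVP//B3LYP-D3(BJ)/def2-SVP in the gas phase lies 8.6 kcal/mol under the calculated value.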